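Keep this reaction in front of you for the whole hour: `O=C[C:7]([CH:5]=[CH2:9])=[CH2:6].C[C:8](c1ccccc1)=[S:2]>>C[C@:8]1(c2ccccc2)[CH2:9][CH:5]=[C:7](C=O)[CH2:6][S:2]1`. Which bonds have to be made, and what has to give way? Two bonds form, C9-C8 and C6-S2. Meanwhile C8-S2 drops to a single bond, C9-C5 drops to a single bond, C7-C6 drops to a single bond, and C5-C7 rises to a double bond. The reacting atoms form a ring of six atoms: C9, C8, S2, C6, C7 and C5. All four members of this series share that bond change.

The second reactant is also shared. It is `C[C:8](=[S:2])c1ccccc1`, in which C8 carries a methyl group and a phenyl group and S2 is double-bonded to C8. What differs, then? Only the group on C7. In `C=CC(=C)C=O` it is a formyl group, in `C=CC(=C)C` a methyl group, in `C=CC(=C)C#N` a cyano group, and in `C=CC(=C)OC` a methoxy group.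

Where does that group stand relative to the reacting atoms? C7 is itself one of the six ring atoms, an inner carbon of the diene, joined to C5 and C6. You can see that the group is attached directly to the reacting framework, right next to C6, the carbon that takes up S2. C9 is reached from C7 through C5.

How would you sort the members from the drawings alone? In the formyl, cyano and methyl members a carbon is attached to C7, and in the methoxy member an oxygen. Among the three with carbon, the formyl and cyano groups have a multiple bond at that carbon, to oxygen and to nitrogen, and the methyl group has single bonds alone.

That leaves three open questions for you. How high are the barriers? What else changes from member to member along with them? And how far has each new bond come at the transition state?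

One convention comes before any energy: energies are given in electronic energy at ωB97M-V/def2-TZVP//B3LYP-D3(BJ)/def2-SVP in the gas phase and a barrier is counted from the separated molecules, unless something else is named. Start with the formyl and methyl members, where the barrier in electronic energy above the separated molecules at ωB97M-V/def2-TZVP//B3LYP-D3(BJ)/def2-SVP in the gas phase for the formyl member, 10.3 kcal/mol, is lower than that for the methyl member, 13.4 kcal/mol. And the remaining pair? Here the barrier in electronic energy above the separated molecules at ωB97M-V/def2-TZVP//B3LYP-D3(BJ)/def2-SVP in the gas phase for the methoxy member, 14.3 kcal/mol, is higher than that for the cyano member, 12.4 kcal/mol. Across all four members you are looking at a range of 4.0 kcal/mol between the lowest and the highest value of the barrier in electronic energy above the separated molecules at ωB97M-V/def2-TZVP//B3LYP-D3(BJ)/def2-SVP in the gas phase in the series.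

Now take the other quantities one at a time, beginning with the energy of the whole reaction. In rising order of the reaction energy in electronic energy between the separate, relaxed molecules of the two sides at ωB97M-V/def2-TZVP//B3LYP-D3(BJ)/def2-SVP in the gas phase: the formyl member, -43.2 kcal/mol; the cyano member, -40.1 kcal/mol; the methyl member, -38.9 kcal/mol; the methoxy member, -33.9 kcal/mol. Does the reaction energy go along with the barrier in these four?

Among the four members, in every pair that differs in both, the lower barrier in electronic energy above the separated molecules at ωB97M-V/def2-TZVP//B3LYP-D3(BJ)/def2-SVP in the gas phase goes with the lower reaction energy between the separate, relaxed molecules of the two sides.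

Now go to the transition state and its C9-C8 distance. In the optimised structures, in rising order of the length of C9-C8 at the transition state: the methoxy member, 2.33 Å, and the methyl member, 2.34 Å, about the same; the cyano member, 2.53 Å; the formyl member, 2.58 Å. Does that distance go along with the barrier?

Among the four members, in every pair that differs in both, the lower barrier in electronic energy above the separated molecules at ωB97M-V/def2-TZVP//B3LYP-D3(BJ)/def2-SVP in the gas phase goes with the longer C9-C8 distance at the transition state.

Turn to the other new bond, C6-S2. For this one, in rising order of the length of C6-S2 at the transition state: the formyl member, 2.12 Å; the cyano member, 2.21 Å; the methoxy member, 2.32 Å; the methyl member, 2.39 Å. And does this distance go along with the barrier?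

Among the four members, in every pair except that of the methyl and methoxy members, the lower barrier in electronic energy above the separated molecules at ωB97M-V/def2-TZVP//B3LYP-D3(BJ)/def2-SVP in the gas phase goes with the shorter C6-S2 distance at the transition state.

One more convention before we go on: bond orders are Wiberg bond orders in the IAO basis, at B3LYP-D3(BJ)/def2-SVP. How far has C6-S2 come by the transition state? In rising order of the share of its change in bond order that C6-S2 has made at the transition state: the methyl member, 42%, and the methoxy member, 46%, about the same; the cyano member, 55%; the formyl member, 63%. And C9-C8? In rising order of the share of its change in bond order that C9-C8 has made at the transition state: the formyl member, 22%, and the cyano member, 24%, about the same; the methoxy member, 32%, and the methyl member, 32%, about the same.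

Now look inside single members. Which of the two new bonds has come further in the formyl member? C6-S2 is further along than C9-C8 at the transition state of the formyl member. And in the cyano member? Here, at the transition state of the cyano member, C6-S2 is further along than C9-C8.

Finally, where on the path does each saddle point stand? The transition state of the formyl member is central. The transition state of the cyano member is early. The transition state of the methyl member is early, and the transition state of the methoxy member is early.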